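`O=[C:6]=[CH:8]F.COC(OC)[CH:1]=[O:5]>>COC(OC)[C@H:1]1[C@@H:8](F)[C:6](=O)[O:5]1`

`O=[C:6]=[CH:8]Cl.COC(OC)[CH:1]=[O:5]>>COC(OC)[C@@H:1]1[C@H:8](Cl)[C:6](=O)[O:5]1`

The two reactions drawn here belong to one class: read from left to right, each is a [2+2] cycloaddition of a ketene with a carbonyl compound to a beta-lactone.

One swap separates the two: the fluoro member has fluorine on C8 of the ketene, the chloro member has chlorine there. C8 also carries one hydrogen and is double-bonded to C6, and C6 is double-bonded to the ketene oxygen, which stays on C6 through to the product. The partner is the same molecule in both members: an aldehyde, with C1 double-bonded to O5 and carrying one hydrogen plus a carbon that bears two methoxy groups. Two bonds form, C8-C1 and C6-O5. No bond breaks outright. C8-C6 drops to a single bond, and C1-O5 drops to a single bond. The halogen therefore sits on a reacting atom: C8 takes the new bond to C1 and keeps its halogen. The carbon with the two methoxy groups sits next to the reacting atom C1. Each product is a four-membered ring of C1, C8, C6 and O5, a beta-lactone with a carbonyl oxygen outside the ring on C6, the halogen and a hydrogen on C8, and the dimethoxymethyl group and a hydrogen on C1.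

All barriers here are electronic energies from one level, B3LYP-D3(BJ)/def2-SVP; gaps of 1.0 kcal/mol or less are left uncalled; one set of geometries, from the gas phase, serves both media; both members' barriers are counted from the separated molecules.

In the gas phase, the fluoro member has a barrier of 6.9 kcal/mol and the chloro member one of 14.0 kcal/mol, a gap of 7.1 kcal/mol with the fluoro member as the lower.

The fluoro member's barrier stands at 8.0 kcal/mol and the chloro member's at 15.1 kcal/mol in a conductor-like polarizable continuum model of acetonitrile: the fluoro member has the lower one, by 7.1 kcal/mol.

From the gas phase to the conductor-like model of acetonitrile the fluoro member's barrier moves by +1.1 kcal/mol and the chloro member's by +1.1 kcal/mol; the gap, the chloro member's barrier less the fluoro member's, stays at +7.1 kcal/mol: no move, to the tenth.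

Over 455 counted pairs, made of 355 reactions of this class, barriers move by 0.9 kcal/mol in the median, gaps by 0.7 kcal/mol, each taken without its sign; in eight of ten pairs the gap moves by 1.5 kcal/mol at most; of the 332 pairs whose gap is called in the gas phase, the order is kept in the conductor-like model of acetonitrile by 306, turned round by 5 and too close to call for 21; the count holds this pair too.

For a further pair of this class, the gap in the gas phase stands for the gap in the conductor-like model of acetonitrile, give or take 1.5 kcal/mol in eight cases of ten; a barrier by itself moves by 0.9 kcal/mol in the median, more than a gap (0.7 kcal/mol) but less than twice as far; these numbers leave aside how near the continuum model comes to the truth.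

The gap of this pair moves by 0.0 kcal/mol, which lies within the 1.5 kcal/mol of eight in ten; the fluoro member has the lower barrier in the gas phase and in the conductor-like model of acetonitrile alike: the order holds.

How often such an estimate holds was counted on some computed cases of the class; for further cases it may hold less often.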